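`C[C:2]#[N+:3][O-:7].CO/[CH:8]=[CH:4]/C#N`

Take the two bonds that have to be made, C2-C8 and O7-C4, and read them off the reaction as drawn: `C[C:2]#[N+:3][O-:7].CO/[CH:8]=[CH:4]/C#N>>CO[C@H:8]1[C:2](C)=[N:3][O:7][C@@H:4]1C#N`. The step drawn here, read from left to right, is a 1,3-dipolar cycloaddition of a nitrile oxide to an alkene.

What are the two molecules? The nitrile oxide is a chain of three heavy atoms, C2, N3 and O7, with a methyl group on C2. C2 and N3 share a triple bond, N3 carries a formal plus charge, and O7 carries a formal minus charge. And the alkene? C8 and C4 share a double bond, and each of them bears one hydrogen. C8 carries a methoxy group, C4 carries a cyano group, and these two groups are drawn trans across the double bond.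

Which atom bonds to which? C2, the carbon end of the nitrile oxide, bonds to C8, the carbon with the methoxy group. O7, the oxygen end, bonds to C4, the carbon with the cyano group. What else changes in the drawing? C2-N3 drops to a double bond, and C8-C4 drops to a single bond. N3-O7 is drawn as a single bond on both sides of the arrow. The methyl, methoxy and cyano groups stay as drawn. At the saddle point the reacting atoms C2, N3, O7, C4 and C8 form a ring of five atoms.

What is new in the product? It has a five-membered ring, and N3 and O7 now carry no formal charge. C2 bears its methyl group, C8 bears the methoxy group and a hydrogen, and C4 bears the cyano group and a hydrogen. C8 and C4 are both drawn as stereocentres.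

In this class two molecules meet at the saddle point; level, geometries and harmonic frequencies: B3LYP-D3(BJ)/def2-SVP; ideal gases, 298.15 K, 1 atm each; barriers count from the separated molecules. Added here are the changes in zero-point energy and thermal enthalpy and the entropy term, which is minus the temperature times the change in entropy. In electronic energy 14.4 kcal/mol, in free energy 26.6 kcal/mol: this reaction's correction comes to +12.2 kcal/mol. By itself the entropy term is +12.2 kcal/mol: two molecules that moved freely are one unit at the saddle point, and that motion is now vibration. 1,460 reactions counted for the class: a median correction of +13.2 kcal/mol, four in five between +11.6 kcal/mol and +14.5 kcal/mol; here it lies inside that range. A margin of 1.6 kcal/mol around the electronic barrier plus 13.2 kcal/mol took in at least four in five of these reactions: keep it for a further reaction. For this reaction the sum is 27.6 kcal/mol, the computed barrier 26.6 kcal/mol: a gap of 1.0 kcal/mol, inside the margin.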